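`C[C:1]#[N+:5][N-:3]c1ccccc1.C[C:6]#[CH:9]>>C[c:1]1[n:5][n:3](-c2ccccc2)[c:6](C)[cH:9]1`

`C[C:1]#[N+:5][N-:3]c1ccccc1.CS[C:6]#[CH:9]>>CS[c:6]1[n:3](-c2ccccc2)[n:5][c:1](C)[cH:9]1`

One class holds both reactions shown: taken from left to right as drawn, either one is a 1,3-dipolar cycloaddition of a nitrile imine to an alkyne.

One group separates the two reactions: the alkyne carbon C6 bears a methyl group in the methyl member and a methylthio group, attached through its sulfur, in the methylthio member. On the left-hand side of each reaction stand two molecules. One is the nitrile imine, the same in both, with a methyl group on C1, a triple bond from C1 to N5, and a phenyl ring on N3; N5 has a formal plus charge and N3 a formal minus charge. The other is the alkyne, whose end carbon C9 bears a hydrogen. On the right-hand side of each reaction stands one molecule, a pyrazole with five ring atoms. Round that ring the order is C1, N5, N3, C6, C9. Two bonds are new on the right: C1-C9 and N3-C6. The triple bonds of the left-hand side are gone: C1-N5 and C9-C6 are ring bonds on the right, and the formal charges on N5 and N3 are gone as well. The changed group stands on C6 on both sides, directly on an atom whose bonds change: on the left on the alkyne carbon, on the right on the ring carbon bonded to N3.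

A difference of 1.0 kcal/mol or less is too close to call; above that, the lower reaction energy is the more negative or less positive one; right-hand side less left-hand side, taken between the separate, relaxed molecules of the two sides: that is either member's reaction energy; reactants and products keep their gas-phase structures, and the solvent model is applied to these in a single-point calculation; only the medium changes; the reaction energies stay electronic and at B3LYP-D3(BJ)/def2-SVP.

For the reaction energy in the gas phase the calculation returns -104.6 kcal/mol for the methyl member and -105.5 kcal/mol for the methylthio member; the two differ by 0.9 kcal/mol: too close to call.

The methyl member's reaction energy in a conductor-like polarizable continuum model of acetonitrile amounts to -101.3 kcal/mol, the methylthio member's to -102.4 kcal/mol: a difference of 1.1 kcal/mol, and the methylthio member lies lower.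

Run the methylthio member's reaction forwards and the methyl member's backwards, on paper: the energy of that exchange is the methylthio member's reaction energy less the methyl member's.

Between the gas phase and the conductor-like model of acetonitrile the shifts in reaction energy are +3.3 kcal/mol for the methyl member, +3.1 kcal/mol for the methylthio member; the difference reads -0.9 kcal/mol in the gas phase and -1.1 kcal/mol in the conductor-like model of acetonitrile and so changes by 0.2 kcal/mol.

The count for this class covers 190 pairs built from 199 reactions: this change of medium shifts a reaction energy by 1.4 kcal/mol and the difference within a pair by 0.6 kcal/mol, median sizes; in eight pairs out of ten the difference changes by at most 1.3 kcal/mol; for the 136 pairs that can be ranked in the gas phase, the ranking in the conductor-like model of acetonitrile is the same in 119, reversed in none and too close to call in 17; this pair is one of the pairs counted for the class.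

If a further pair from the class is to be judged, estimate the difference in the conductor-like model of acetonitrile by the one in the gas phase; eight times out of ten the two lie within 1.3 kcal/mol; the ranking is kept in 119 of 136 ranked pairs; a difference changes by 0.6 kcal/mol in the median, a reaction energy on its own shifts by 1.4 kcal/mol: at least twice as much; the counts compare one setting with the other and give no verdict on the continuum model.

Held against that rule, this pair's difference changes by 0.2 kcal/mol, within the rule's 1.3 kcal/mol; in the gas phase no lower member can be named, while in the conductor-like model of acetonitrile the methylthio member lies lower.

How often such an estimate holds was counted on some computed cases of the class; for further cases it may hold less often.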